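Student: When someone quotes the barrier for furan adding to this pentenal, which number do they mean?

Tutor: Start from the structures. The diene `o1[cH:8][cH:9][cH:3][cH:4]1` is a ring of five atoms, and its reacting ends C8 and C4 each sit next to the ring oxygen. In the partner `CC/[CH:5]=[CH:6]/C=O`, C5 bears an ethyl group and C6 bears the aldehyde group. Two bonds form, C8-C5 and C4-C6. C8-C9, C3-C4 and C5-C6 each drop to a single bond, while C9-C3 rises to a double bond. The product `CC[C@@H]1[C@@H](C=O)[C@H]2C=C[C@@H]1O2` is a bicycle bridged by the oxygen. At the transition state the reacting atoms form a ring of six atoms, in the endo shape, with the aldehyde carbonyl group s-cis to the C5-C6 double bond.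

From the structures alone, a forecaster expected the furan ring to give up its special stabilisation on addition. It reasoned that the bridged frame of the product would carry a cost of its own, so that the gain from two new single bonds should be partly cancelled. The forecaster thought the aldehyde group would make the alkene more willing to react, but it reasoned that the price of disturbing the furan ring would remain. The ethyl group on C5 was expected to add a little to the climb.

Now an energy is needed, and with it a convention: energies are given in electronic energy at ωB97M-V/def2-TZVP//B3LYP-D3(BJ)/def2-SVP in the gas phase, unless something else is named, and a barrier is counted from the separated molecules. For this saddle point the calculation finds a 20.7 kcal/mol barrier in electronic energy above the separated molecules at ωB97M-V/def2-TZVP//B3LYP-D3(BJ)/def2-SVP in the gas phase. On that height, the blind forecast of 18.0 kcal/mol for the barrier in electronic energy above the separated molecules at ωB97M-V/def2-TZVP//B3LYP-D3(BJ)/def2-SVP in the gas phase lies 2.7 kcal/mol under the calculated value. The two sides of the equation are linked by a reaction energy of -9.3 kcal/mol in electronic energy between the separate, relaxed molecules of the two sides at ωB97M-V/def2-TZVP//B3LYP-D3(BJ)/def2-SVP in the gas phase. The blind forecast of -10.0 kcal/mol for the reaction energy in electronic energy between the separate, relaxed molecules of the two sides at ωB97M-V/def2-TZVP//B3LYP-D3(BJ)/def2-SVP in the gas phase lies 0.7 kcal/mol under the calculated value and counts as a hit.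

That was only one kind of energy, and the same saddle point has others. With the vibrations counted in, going from electronic energy to electronic energy with zero-point energy at B3LYP-D3(BJ)/def2-SVP in the gas phase raises the barrier, counted from the separated molecules, by 1.5 kcal/mol. One kind further, going from electronic energy to enthalpy at B3LYP-D3(BJ)/def2-SVP in the gas phase moves the barrier, counted from the separated molecules, by 0.7 kcal/mol, which counts as about the same.

The free energy of activation is the difference in free energy between the transition state and the starting molecules. In its harmonic form the result is a 34.9 kcal/mol barrier in free energy (harmonic, 1 atm) above the separated molecules at ωB97M-V/def2-TZVP//B3LYP-D3(BJ)/def2-SVP in the gas phase. With the low modes handled differently, one obtains a 35.3 kcal/mol barrier in free energy (low modes after Grimme, 1 atm) above the separated molecules at ωB97M-V/def2-TZVP//B3LYP-D3(BJ)/def2-SVP in the gas phase. Changing the standard state of the harmonic value leaves a 33.0 kcal/mol barrier in free energy (harmonic, 1 M) above the separated molecules at ωB97M-V/def2-TZVP//B3LYP-D3(BJ)/def2-SVP in the gas phase.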